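A: We begin at the reactant end of the path, with each bond as drawn on the left: `N[C:4](O)([NH:9][CH:8](O)[CH3:3])[CH3:6]>>N[C:4](O)=[CH2:6].[H]/[N:9]=[CH:8]/O.[CH4:3]`.

B: Read the left side for me.

A: C4 carries an amino group, a hydroxyl group, the methyl carbon C6 and N9. N9 links C4 to C8, and C8 carries a hydroxyl group and the methyl carbon C3.

B: And the right side?

A: It holds three molecules. C4 and C6 stand in the first, with the amino and hydroxyl groups on C4. N9 and C8 stand in the second, with the hydroxyl group on C8. C3 and H6 make up the third. H6 moves from C6 to C3, so C3-H6 forms, while C6-H6, C4-N9 and C8-C3 break. C4-C6 rises to a double bond, and C8-N9 rises to a double bond. The reacting atoms form a ring of six atoms in the transition state.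

B: What do energies and bond orders mean in what comes next?

A: Unless something else is named, an energy here is an electronic energy at B3LYP-D3(BJ)/def2-SVP in the gas phase, and a barrier is counted from the minimum at the reactant end of the path. By bond order is meant the Wiberg bond order in the IAO basis.

B: Take C3 and H6, the pair that has to bond. Where do they stand near the start of the stretch in which the bonds change?

A: 2% into the stretch of the path in which the bonds change, the electronic energy at B3LYP-D3(BJ)/def2-SVP in the gas phase stands at 33.2 kcal/mol above the minimum at the reactant end of the path; C3-H6 is 2.02 Å long (bond order 0.02), C6-H6 is 1.07 Å long (0.92), C4-N9 is 1.47 Å long (0.98), C8-C3 is 1.92 Å long (0.84).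

B: Where does the transition state lie?

A: The transition state comes at 50% of the stretch of the path in which the bonds change. Judged by how far the bond changes have come, the transition state is central.

B: How high does it stand?

A: The saddle point carries a barrier in electronic energy above the minimum at the reactant end of the path at B3LYP-D3(BJ)/def2-SVP in the gas phase that comes to 80.5 kcal/mol. Beside it stands a barrier in electronic energy above the minimum at the reactant end of the path at ωB97M-V/def2-TZVP//B3LYP-D3(BJ)/def2-SVP in the gas phase that comes to 88.5 kcal/mol.

B: Take C6-H6 and C3-H6, the two bonds to H6. Do they change together or one after the other?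

A: Along the path C6-H6 and C3-H6 change together. C6-H6 is half changed at 48% of the stretch of the path in which the bonds change, and C3-H6 is half changed at 49% of that stretch.

B: And C4-N9, does it change with them or apart from them?

A: Along the path C6-H6 changes before C4-N9. C4-N9 is half changed at 70% of the stretch of the path in which the bonds change.

B: What of C8-C3 against C4-N9 along the path?

A: Along the path C8-C3 changes before C4-N9. C8-C3 is half changed at 40% of the stretch of the path in which the bonds change. The path runs in one stage.

B: At the transition state itself, which has come further, C8-C3 or C4-N9?

A: C8-C3 is further along than C4-N9 at the transition state.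

B: And how does C4-N9 stand there against C6-H6?

A: At the transition state, C4-N9 is less advanced than C6-H6.

B: Where do C3-H6 and C4-N9 stand towards the close of the stretch in which the bonds change?

A: 99% into the stretch of the path in which the bonds change, the electronic energy at B3LYP-D3(BJ)/def2-SVP in the gas phase stands at 44.4 kcal/mol above the minimum at the reactant end of the path; C3-H6 is 1.10 Å long (bond order 0.93), C6-H6 is 2.08 Å long (0.03), C4-N9 is 2.12 Å long (0.14), C8-C3 is 2.76 Å long (0.01). At 99% of that stretch the path is not yet at its end: the energy there lies 36.1 kcal/mol above the minimum at the product end of the path. The calculation gives a reaction energy in electronic energy between the minima at the two ends of the path at B3LYP-D3(BJ)/def2-SVP in the gas phase that comes to 8.3 kcal/mol.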